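Start with what hangs on the reacting atoms in `[H]/N=[C:9](\N/[C:2](N)=[C:1](/C)O)[O:5]C`. C9 is a carbon with a double bond to an imine nitrogen, a single bond to the methoxy oxygen O5, and a single bond to a bridging nitrogen that leads on to C2. C2 bears an amino group and is drawn with a double bond to C1. C1 bears a methyl group and a hydroxyl group. In the product `[H]/N=[C:9]1\N[C@:2]1(N)[C@:1](C)(O)[O:5]C` C9, the bridging nitrogen and C2 make up a three-membered ring, the imine nitrogen stays outside that ring, and the methoxy group sits on C1 beside the hydroxyl group. For that to happen C9-C2 forms, C1-O5 forms and C9-O5 breaks. The bond C2-C1 drops to a single bond. The reacting atoms C9, C2, C1 and O5 form a ring of four atoms at the transition state.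

What would one expect from the drawings alone? The forecaster reasoned that C2 would attack C9 as the opening move. It reasoned that this attack would use up the double bond next to it and would leave C1 with positive character, which the hydroxyl group should support. The forecaster thought that the methoxy oxygen would leave C9 and swing over to C1 only once that positive centre had developed, so that the path would run in two stages over one transition state. The forecaster pictured a late transition state, one that should look like the small ring with the oxygen on its way between its two carbons. On the cost, the forecaster argued that the small ring, the sacrificed conjugation and the tight geometry of the migration should make the step expensive, and it expected a high barrier.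

Now along the computed path. Two conventions come beforehand: energies are given in electronic energy at B3LYP-D3(BJ)/def2-SVP in the gas phase, unless something else is named, and a barrier is counted from the minimum at the reactant end of the path. Also, bond orders are Wiberg bond orders in the IAO basis and charges are IAO charges.

The place to look on the way up is the gap between C9 and C2, and beside it the hold of O5 on C9: at 27% of the stretch of the path in which the bonds change the electronic energy at B3LYP-D3(BJ)/def2-SVP in the gas phase is 61.2 kcal/mol above the minimum at the reactant end of the path, with C9-C2 at 1.80 Å (bond order 0.30), C1-O5 at 2.16 Å (0.09), C9-O5 at 1.47 Å (0.85).

Next, look at the top of the path, where the question is how the oxygen is shared between its two carbons: at 52% of that stretch the energy is 78.5 kcal/mol, with C9-C2 at 1.58 Å (bond order 0.69), C1-O5 at 1.93 Å (0.39), C9-O5 at 1.66 Å (0.56). The climb comes out as a 78.5 kcal/mol barrier in electronic energy above the minimum at the reactant end of the path at B3LYP-D3(BJ)/def2-SVP in the gas phase. A single-point energy on the same geometries yields a 77.9 kcal/mol barrier in electronic energy above the minimum at the reactant end of the path at ωB97M-V/def2-TZVP//B3LYP-D3(BJ)/def2-SVP in the gas phase. As to the height, the blind forecast of 48.0 kcal/mol for the barrier in electronic energy above the minimum at the reactant end of the path at B3LYP-D3(BJ)/def2-SVP in the gas phase came out 30.5 kcal/mol too low.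

Where does the top stand among the bond changes? The blind forecast that the transition state would be late does not hold: judged by how far the bond changes have come, the transition state is central.

What about the two bonds to the oxygen? In the calculation, along the path C9-O5 and C1-O5 change together. On the carbon-carbon closure against the loss of the methoxy group from C9: the blind forecast that C9-C2 would change before C9-O5 along the path has the numbers leaning in its favour: they put C9-C2 ahead, though not by enough on every measure for a firm call. Regarding the overall run of the path, the forecast that the path would run in two stages does not hold: along the path the bonds change in one stage.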